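`N#CC[N:4]=[N+:2]=[N-:7].C[C:6]([N+](=O)[O-])=[CH2:9]`

Two bonds have to be made: N4-C6 forms and N7-C9 forms. No bond on my list breaks outright. I start there and read the rest off the structures.

The azide is `N#CC[N:4]=[N+:2]=[N-:7]`. N4 carries the cyanomethyl group, N2 is the middle nitrogen with the positive formal charge, N7 is the terminal nitrogen with the negative one. The alkene is `C[C:6]([N+](=O)[O-])=[CH2:9]`. C6 carries the methyl group and the nitro group, and C9 is the methylene end. So the substituted nitrogen goes to the substituted carbon, and the terminal nitrogen goes to the methylene end.

What does that do to the alkene? C6-C9 drops to a single bond. N4-N2 drops to a single bond as well. The product is `C[C@@:6]1([N+](=O)[O-])[N:4](CC#N)[N:2]=[N:7][CH2:9]1`, with the methyl and nitro groups still on C6 and the cyanomethyl group still on N4.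

At the saddle point the reacting atoms N4, N2, N7, C9 and C6 form a ring of five atoms. I commit to that shape and move on.

Now the energies. The saddle point and the minima on both sides were optimised at B3LYP-D3(BJ)/def2-SVP, and every other level is a single point on those structures. The convention: what follows is electronic energy at B3LYP-D3(BJ)/def2-SVP in the gas phase wherever nothing else is named, with each barrier counted from the separated molecules.

My questions are these. What does the barrier do when the same structures are evaluated at another level? Which way does each shift go, and by how much?

I take the level with the same basis set as my opening case. Going from B3LYP-D3(BJ)/def2-SVP to B3LYP/def2-SVP//B3LYP-D3(BJ)/def2-SVP, in electronic energy in the gas phase, raises the barrier, counted from the separated molecules, by 7.6 kcal/mol.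

Then I keep the geometry's own method and change the basis set. Going from B3LYP-D3(BJ)/def2-SVP to B3LYP-D3(BJ)/def2-TZVP//B3LYP-D3(BJ)/def2-SVP, in electronic energy in the gas phase, raises the barrier, counted from the separated molecules, by 5.0 kcal/mol.

Now the barriers themselves, in the same order. At the geometry's own level the calculation gives a barrier of 10.9 kcal/mol in electronic energy above the separated molecules at B3LYP-D3(BJ)/def2-SVP in the gas phase.

Next I write down a barrier of 18.5 kcal/mol in electronic energy above the separated molecules at B3LYP/def2-SVP//B3LYP-D3(BJ)/def2-SVP in the gas phase.

The third entry is a barrier of 15.9 kcal/mol in electronic energy above the separated molecules at B3LYP-D3(BJ)/def2-TZVP//B3LYP-D3(BJ)/def2-SVP in the gas phase.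

The reaction energies get their own pass. I begin with a reaction energy in electronic energy between the separate, relaxed molecules of the two sides at B3LYP-D3(BJ)/def2-SVP in the gas phase that comes to -31.5 kcal/mol.

The second evaluation yields a reaction energy in electronic energy between the separate, relaxed molecules of the two sides at B3LYP/def2-SVP//B3LYP-D3(BJ)/def2-SVP in the gas phase that comes to -23.8 kcal/mol.

The third evaluation yields a reaction energy in electronic energy between the separate, relaxed molecules of the two sides at B3LYP-D3(BJ)/def2-TZVP//B3LYP-D3(BJ)/def2-SVP in the gas phase that comes to -23.9 kcal/mol. Outside that comparison, ωB97M-V/def2-TZVP, which benchmarks usually find more accurate, gives this step a barrier of 17.4 kcal/mol and a reaction energy of -33.8 kcal/mol on the same geometries.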